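As drawn in `Nc1c[cH:2][n:3][nH]1>>N[c+]1c[c-:2][nH:3][nH]1`, C2 carries the hydrogen H2 and is directly bonded to N3, a ring nitrogen whose two neighbours are both ring atoms. The steps classed with this one are steps that start from one molecule, taken from two public data sets and computed anew; they share one pattern of bonds with it: a hydrogen-nitrogen bond forms and a carbon-hydrogen bond breaks. The sorting looks at the changing bonds and at which of them share an atom, at nothing beyond in the molecule; the members hold up to 9 non-hydrogen atoms.

The reactant `Nc1c[cH:2][n:3][nH]1` is a five-membered ring of three carbons and two adjacent nitrogens, and it is drawn with no formal charge on any atom. Beyond H2 and its two ring bonds, C2 carries nothing further. Its ring neighbours are N3 and a carbon bearing one hydrogen. The other neighbour of N3 is the second ring nitrogen, which has a hydrogen of its own. The amino group stands on the remaining ring carbon, which is bonded to neither reacting atom: one ring atom lies between it and C2, and one lies between it and N3. The two bonds that change share H2 and lie on a pair of directly bonded ring atoms: C2-H2 breaks and N3-H2 forms. The product `N[c+]1c[c-:2][nH:3][nH]1` has the former H2 on N3, and both ring nitrogens now bear hydrogen. C2 is left with a formal negative charge in place of its hydrogen, and the ring carbon with the amino group bears a formal positive charge.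

B3LYP-D3(BJ)/def2-SVP for energies, geometries and harmonic frequencies alike, an ideal gas at 298.15 K and 1 atm; in this class one molecule passes through the saddle point, and barriers count from the minimum at the reactant end of the path. The Gibbs free energy of activation is the electronic barrier plus the changes in zero-point energy and thermal enthalpy, plus the entropy term, which is minus the temperature times the change in entropy. This step's barrier: 78.1 kcal/mol in electronic energy, 74.2 kcal/mol in free energy; the correction is -3.9 kcal/mol. The class is counted over 197 steps: their median correction is -3.7 kcal/mol, and four in five of them fall between -4.4 kcal/mol and -3.0 kcal/mol; the step told here lies inside that range. With only the electronic barrier of a further step in hand: take off 3.7 kcal/mol, keep 0.7 kcal/mol as margin; at least four of five counted steps lay inside. Checked on this step itself: 74.4 kcal/mol from the rule, 74.2 kcal/mol from the calculation, a distance of 0.2 kcal/mol, inside the margin.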